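The trifluoromethoxy member: `O=[S:5]1(=O)[CH2:4][C:9](OC(F)(F)F)=[C:6](C(F)(F)F)[CH2:2]1>>O=[S:5]=O.FC(F)(F)O[C:9](=[CH2:4])[C:6](C(F)(F)F)=[CH2:2]`. The 3,5-difluorophenyl member: `O=[S:5]1(=O)[CH2:4][C:9](c2cc(F)cc(F)c2)=[C:6](C(F)(F)F)[CH2:2]1>>O=[S:5]=O.Fc1cc(F)cc([C:9](=[CH2:4])[C:6](C(F)(F)F)=[CH2:2])c1`. The two reactions drawn here belong to one class: read from left to right, each is a cheletropic loss of sulfur dioxide from a 3-sulfolene to a diene.

One group on one carbon is the whole change between the two drawings: C9 carries a trifluoromethoxy group in the trifluoromethoxy member and a 3,5-difluorophenyl ring in the 3,5-difluorophenyl member. The first group is joined to C9 through its oxygen, the second through a carbon of the ring. Everything else is drawn alike in both. The starting molecule is a five-membered ring of one sulfur and four carbons. The sulfur, S5, carries two oxygens and is bonded to the methylene carbons C4 and C2. C9 and C6 share the double bond of the ring, and C6 carries a trifluoromethyl group.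

Two bonds break, C4-S5 and C2-S5, and no new bond forms between atoms that were apart. In the same step C4-C9 rises to a double bond, C6-C2 rises to a double bond and C9-C6 drops to a single bond. The changed group sits on C9, which keeps all its neighbours: it is the direct neighbour of C4, one of the two carbons that lose their bond to S5, and it stands two bonds from S5. The products are sulfur dioxide and an open-chain diene with C4 and C2 as its methylene ends, the changed group still on C9 and the trifluoromethyl group still on C6.

A gap is called only where it is larger than 1.0 kcal/mol; all barriers here are electronic energies in the gas phase; for either member a barrier is the height above the reactant at its lowest located minimum; one set of geometries, from B3LYP-D3(BJ)/def2-SVP, serves both levels. The trifluoromethoxy member's barrier stands at 19.5 kcal/mol and the 3,5-difluorophenyl member's at 20.7 kcal/mol at B3LYP/def2-SVP, a gap of 1.2 kcal/mol with the trifluoromethoxy member as the lower. At B3LYP-D3(BJ)/def2-SVP one finds a barrier of 19.6 kcal/mol for the trifluoromethoxy member and of 19.8 kcal/mol for the 3,5-difluorophenyl member, a gap of 0.2 kcal/mol: too close to call. The trifluoromethoxy member's barrier moves by +0.1 kcal/mol from B3LYP/def2-SVP to B3LYP-D3(BJ)/def2-SVP, the 3,5-difluorophenyl member's by -0.9 kcal/mol: the gap (the 3,5-difluorophenyl member's barrier less the trifluoromethoxy member's) goes from +1.2 kcal/mol to +0.2 kcal/mol and so moves by 1.0 kcal/mol. Taking the counted pairs of the class together, 397 pairs of 293 reactions, the sizes of the moves have these medians: 0.7 kcal/mol for a barrier, 0.5 kcal/mol for a gap; for eight of ten gaps the move is 1.1 kcal/mol or less; the order that is called at B3LYP/def2-SVP, in 246 pairs, stands at B3LYP-D3(BJ)/def2-SVP in 192, is turned round in none and is too close to call in 54; the count holds this pair too. Where a further pair of the class comes in, the gap at B3LYP-D3(BJ)/def2-SVP is estimated as the gap at B3LYP/def2-SVP, plus or minus 1.1 kcal/mol in eight cases of ten; the barriers themselves move somewhat further: 0.7 kcal/mol in the median against 0.5 kcal/mol, less than twice as far; how true either level is lies outside these numbers. Worked on this pair: a move of 1.0 kcal/mol, within the 1.1 kcal/mol that eight of ten keep; the trifluoromethoxy member has the lower barrier at B3LYP/def2-SVP; at B3LYP-D3(BJ)/def2-SVP the two are too close to call.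

How often such an estimate holds was counted on some computed cases of the class; for further cases it may hold less often.

B3LYP-D3(BJ)/def2-SVP puts the barriers too low: on the same geometries ωB97M-V/def2-TZVP gives 33.2 kcal/mol for the trifluoromethoxy member and 33.9 kcal/mol for the 3,5-difluorophenyl member.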